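Picture yourself in the forecaster's seat. What lies before you? Two drawn molecules, the product, the list of bonds that change, and the method to be used. What is missing? Every number: no energy, no length, no bond order. To fix the names, partner A is `[CH2:1]=[CH:8]/[CH:7]=[CH:9]/F`, which bears C1, C7, C8 and C9, and partner B is `[O:4]=[CH:6]c1ccc(F)cc1`, which bears O4 and C6. The whole step reads `F/[CH:9]=[CH:7]/[CH:8]=[CH2:1].Fc1ccc([CH:6]=[O:4])cc1>>Fc1ccc([C@@H:6]2[C@@H:9](F)[CH:7]=[CH:8][CH2:1][O:4]2)cc1`.

You can read the bookkeeping straight off the drawings. C9-C6 forms and C1-O4 forms, and these two new bonds close a six-membered ring that holds one oxygen atom. Inside that ring C7-C8 rises to a double bond. C9-C7 drops to a single bond, C8-C1 drops to a single bond, and C6-O4 drops to a single bond. One fluorine stands on C9, and the fluorinated aryl ring stands on C6.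

How did the forecaster get from there to a barrier? The forecaster reasoned that no bond is cut outright, so the cost should lie in reshaping the diene and in pyramidalising C6, C9 and C1. It thought the aldehyde would pull only weakly on electrons, and it thought a fluorine on C9 would push only weakly. With so weak a bias between the two molecules, and with no acid to help, the forecaster expected a sluggish reaction.

And the two new bonds? The forecaster argued that C9-C6 joins two substituted carbon atoms and should therefore be the longer contact at the saddle point. The oxygen end meets an unsubstituted methylene carbon, and there the forecaster expected the tighter contact. Both distances were pictured as lying between mere contact and a finished bond, so the transition state should sit midway along the path.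

Now turn to the calculation, and take the geometry first. The reacting atoms form a ring of six atoms at the saddle point, in the exo arrangement. How long is the carbon-carbon contact there? The optimised structure has C9-C6 measuring 2.13 Å at the transition state, on its way to C9-C6 measuring 1.54 Å at the product end of the path. On this length, the blind forecast of 2.25 Å for C9-C6 at the transition state is 0.12 Å longer than the calculated value and counts as a hit. Go round to the oxygen end of the ring, where you meet C1-O4 measuring 1.92 Å, to be set against C1-O4 measuring 1.41 Å at the product end of the path. The blind forecast of 2.05 Å for C1-O4 at the transition state is 0.13 Å longer than the calculated value and counts as a hit.

Lengths tell you where the atoms are; how far has the bonding come? A word on terms before you read on: by bond order is meant the Wiberg bond order in the IAO basis, by charge the IAO charge. Counted that way, C9-C6 stands at 42% of its change in bond order at the transition state, and C1-O4 stands at 45% of its change in bond order. You can also look at the pair as one, for on average the two forming bonds stand at 44% of their change in bond order. As to the place of the saddle point on the path, the blind forecast that the transition state would be central holds: the saddle point is central.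

That leaves the energy, and you need the convention before the figure: what follows is electronic energy with zero-point energy at B3LYP-D3(BJ)/def2-SVP in the gas phase wherever nothing else is named, with each barrier counted from the separated molecules. How high is the climb? Computed for this pair of molecules, it comes out as a barrier of 24.2 kcal/mol in electronic energy with zero-point energy above the separated molecules at B3LYP-D3(BJ)/def2-SVP in the gas phase. For the height, the blind forecast of 28.0 kcal/mol for the barrier in electronic energy with zero-point energy above the separated molecules at B3LYP-D3(BJ)/def2-SVP in the gas phase lies 3.8 kcal/mol over the calculated value.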